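`C1C[C@H:9]2[N:3]=[N:2][C@@H:4]1[CH:6]=[N:5]2>>C1C[CH:9]=[N:5][CH:6]=[CH:4]1.[N:2]#[N:3]`

`CCS[C@H]1C[C@H:4]2[CH:6]=[N:5][C@@H:9]1[N:3]=[N:2]2>>CCS[C@H]1C[CH:4]=[CH:6][N:5]=[CH:9]1.[N:2]#[N:3]`

As drawn, from left to right, either reaction is a retro-Diels-Alder loss of dinitrogen from the bridged adduct of an azine and an alkene or allene.

Same in the hydrogen member and the ethylthio member: a bridged bicyclic skeleton with C4 and C9 as its bridgeheads. Three bridges of two atoms each join these bridgeheads. One is the nitrogen pair N2-N3, drawn with a double bond, with N2 on C4 and N3 on C9. The second is C6 and N5, drawn with a double bond, with C6 on C4 and N5 on C9. The third is a saturated two-carbon bridge.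

The bond changes are the same for both: C4-N2 breaks and N3-C9 breaks. No new bond forms between atoms that start unbonded. C4-C6 rises to a double bond, C9-N5 rises to a double bond, and N5-C6 drops to a single bond. N2-N3 ends up as the triple bond of dinitrogen, one product. The other product is a six-membered ring with one nitrogen, N5.

The one change is on the saturated bridge. In the hydrogen member, both of its carbons are methylene groups. In the ethylthio member, the bridge carbon bonded to C9 carries the ethylthio group through sulfur. That puts the group on a carbon next to C9, an atom that loses a bond, and the group stays there in the ring product.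

The barriers are given in electronic energy, in the gas phase; the energies at both levels rest on the geometries optimised at B3LYP-D3(BJ)/def2-SVP; a barrier means, for both members, the height above the reactant at its lowest located minimum; a gap is called only where it is larger than 1.0 kcal/mol.

At B3LYP-D3(BJ)/def2-SVP one finds a barrier of 7.7 kcal/mol for the hydrogen member and of 6.7 kcal/mol for the ethylthio member; with 1.0 kcal/mol between the two, the barriers are too close to call.

The hydrogen member's barrier stands at 6.6 kcal/mol and the ethylthio member's at 5.4 kcal/mol at B3LYP-D3(BJ)/def2-TZVP: the two lie 1.2 kcal/mol apart, and the ethylthio member has the lower barrier.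

From B3LYP-D3(BJ)/def2-SVP to B3LYP-D3(BJ)/def2-TZVP the hydrogen member's barrier moves by -1.1 kcal/mol and the ethylthio member's by -1.3 kcal/mol; the gap between the two, counted as the ethylthio member's barrier less the hydrogen member's, changes from -1.0 kcal/mol to -1.2 kcal/mol, by 0.2 kcal/mol.

Across 416 counted pairs of 385 reactions in this class, 1.3 kcal/mol is the median size of a barrier's move and 0.1 kcal/mol that of a gap's; eight of ten gaps move by 0.3 kcal/mol or less; 71 of the pairs have a gap that is called at B3LYP-D3(BJ)/def2-SVP: at B3LYP-D3(BJ)/def2-TZVP the order is kept in 55 of these, turned round in none and too close to call in 16; this pair is among those counted.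

As for a further pair of this class, the gap at B3LYP-D3(BJ)/def2-TZVP is usually found within 0.3 kcal/mol of the gap at B3LYP-D3(BJ)/def2-SVP; the barriers themselves move at least twice as far: 1.3 kcal/mol in the median against 0.1 kcal/mol; these numbers leave aside how near either level comes to the truth.

With 0.2 kcal/mol, the move of this pair's gap lies within the allowance of 0.3 kcal/mol; the order of the two is too close to call at B3LYP-D3(BJ)/def2-SVP and called at B3LYP-D3(BJ)/def2-TZVP, with the ethylthio member the lower.

How often such an estimate holds was counted on some computed cases of the class; for further cases it may hold less often.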